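Start at the reactant end, with every bond still as drawn. The reactant is `C[N:7]=[C:6]=[N:1]/[CH:8]=[CH:9]/N`, an open chain. A methyl group sits on N7. N7 is double-bonded to C6, and C6 is double-bonded to N1. N1 carries the C8-C9 double bond, and C9 bears an amino group. The product is `C[N:7]1[C-:6]=[N+:1]=[CH:8][CH:9]1N`, a ring.

Reading one structure against the other gives the list of what must happen. C9-N7 forms, and this is the only new bond. It joins the two ends of the chain N7, C6, N1, C8, C9, so the ring that closes has five atoms. N7-C6 drops to a single bond. C8-C9 drops to a single bond. C8-N1 rises to a double bond. In the product C6 is drawn with a negative charge and N1 with a positive charge, while C9 now holds four single bonds, one of them to the amino group.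

That leaves a chemist with some plain questions. How high is the climb to this ring closure? Where on the path does the top lie? Do the bond changes come in one go or in separate phases? And where does the energy stand once the ring is closed?

Two conventions are needed to follow the answers. On bonding, by bond order is meant the Wiberg bond order in the IAO basis. On energies, what follows is electronic energy at B3LYP-D3(BJ)/def2-SVP in the gas phase wherever nothing else is named, with each barrier counted from the minimum at the reactant end of the path.

The thing to watch in the molecule is the gap between C9 and N7, the two atoms that have to meet. The calculation gives a point on the way up: at 25% of the stretch of the path in which the bonds change the electronic energy at B3LYP-D3(BJ)/def2-SVP in the gas phase is 46.5 kcal/mol above the minimum at the reactant end of the path, with C9-N7 at 2.29 Å (bond order 0.21).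

Next comes the top of the path. The calculation puts a barrier of 49.5 kcal/mol in electronic energy above the minimum at the reactant end of the path at B3LYP-D3(BJ)/def2-SVP in the gas phase. On the same geometries it gives a barrier of 48.3 kcal/mol in electronic energy above the minimum at the reactant end of the path at ωB97M-V/def2-TZVP//B3LYP-D3(BJ)/def2-SVP in the gas phase.

Where does that summit lie? According to the calculation, the transition state comes at 46% of the stretch of the path in which the bonds change. In terms of bonding, judged by how far the bond changes have come, the transition state is central.

Then the question of sequence among the four changing bonds. The calculation finds that along the path the bonds change in one stage. For the new bond itself, C9-N7 reaches half of its change at 53% of the stretch of the path in which the bonds change.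

What remains is the product end of the path. The ring is what to look at there, again through the distance between C9 and N7 and the energy that goes with it. By the calculation, at 99% of the stretch of the path in which the bonds change the electronic energy at B3LYP-D3(BJ)/def2-SVP in the gas phase is 36.6 kcal/mol above the minimum at the reactant end of the path, with C9-N7 at 1.54 Å (bond order 0.86).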